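Reading the drawing, groups first: `[Cl:4][C:1][Cl:7].CC(=O)[C:3]#[C:9]C(C)(C)C>>CC(=O)[C:3]1=[C:9](C(C)(C)C)[C@:1]1([Cl:4])[Cl:7]`. C1 is a carbon carrying Cl4 and Cl7 and nothing else: no hydrogen, no third substituent, two bonds in all. The name for `Cl[C]Cl` is dichlorocarbene. Its partner `CC(=O)[C:3]#[C:9]C(C)(C)C` is an alkyne with two different ends. C3 carries an acetyl group, with the carbonyl carbon bonded straight to it. C9 carries a tert-butyl group, with its quaternary carbon bonded straight to it and three methyl groups on that carbon. Neither C3 nor C9 has a hydrogen, so the triple bond is internal and the two alkyne carbons are told apart by their groups alone.

What must change? On the right C1 is bonded to Cl4, Cl7, C3 and C9, so C1-C3 and C1-C9 form in this step. Those are the two bonds that form, both at C1, and no drawn bond breaks. C3-C9 is a triple bond on the left and a double bond on the right. C3 and C9 each have two neighbours on the left and three on the right, with C1 as the new neighbour in both cases. The acetyl group stays on C3 and the tert-butyl group stays on C9, and the carbonyl group is drawn unchanged on both sides. Cl4 and Cl7 stay on C1 as well. The product is a cyclopropene: a three-membered ring with one double bond, a ring carbon carrying two chlorines, and the acetyl and tert-butyl groups at the two ends of the double bond. What does it cost to bring C1 onto both alkyne carbons?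

No structure was relaxed in a solvent: each number there rests on single points at the gas-phase geometries and is set against the gas phase; energies are electronic, at B3LYP-D3(BJ)/def2-SVP, the barrier counted from the complex of the two partners; 0.5 kcal/mol or less counts as about the same. For this addition the calculation finds a barrier of 1.5 kcal/mol in the gas phase. Acetonitrile raises the barrier by 0.3 kcal/mol in the conductor-like model and leaves it unchanged to the tenth of a kcal/mol in SMD: both count as about the same as in the gas phase. Toluene raises the barrier by 0.2 kcal/mol in the conductor-like model and lowers it by 0.2 kcal/mol in SMD: both count as about the same as in the gas phase. In the conductor-like model the barrier comes out about the same in acetonitrile and in toluene: 0.1 kcal/mol apart. Charges are IAO charges. The labelled atoms are the carbene carbon C1 with its chlorines Cl4 and Cl7 and the alkyne carbons C3 and C9; C1-C3 and C1-C9 form at them, and C3-C9 goes from a triple bond to a double bond. The labelled atoms bear about as much charge, whatever its sign, at the transition state as at the reactant end of the path. Take 100 steps computed alike whose labelled atoms bear about as much charge, signs aside, at the transition state: acetonitrile in the conductor-like model lowers the barrier in 54 of them, leaves it about the same in 33 and raises it in 13; this step is among the 33 with about the same barrier; in SMD acetonitrile leaves this step's barrier about the same.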